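The bonds to be made and broken, named by their atom labels, can be read off this drawing: `[N-:9]=[N+:2]=[O:4].C[C:1](CO)=[CH2:5]>>C[C@@:1]1(CO)[O:4][N:2]=[N:9][CH2:5]1`. As drawn, from left to right, this step is a 1,3-dipolar cycloaddition of nitrous oxide to an alkene. The new bonds are O4-C1 and N9-C5, and no pair of atoms comes apart completely. O4-N2 drops to a single bond, and C1-C5 drops to a single bond. Nitrous oxide is drawn as a chain of three atoms, N9, N2 and O4, with the negative charge on N9 and the positive charge on N2. The alkene `[CH2:5]=[C:1](C)CO` carries a methyl group and a hydroxymethyl group on C1, while C5 is a methylene end. The product `C[C@:1]1(CO)[CH2:5][N:9]=[N:2][O:4]1` has a new five-membered ring with no formal charges, in which C1 now bears O4 beside its two groups, and C5 bears N9.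

On geometries from B3LYP-D3(BJ)/def2-SVP throughout: electronic energies in the gas phase, with barriers from the separated molecules. From M06-2X/def2-TZVP to ωB97M-V/def2-TZVP this step's barrier goes from 30.9 kcal/mol to 28.0 kcal/mol: by -2.9 kcal/mol. In its class 284 steps are computed alike, median move -2.9 kcal/mol; the middle eight tenths reach from -3.3 kcal/mol to -2.6 kcal/mol: this step lies inside that span. For a next step computed alike expect the barrier at ωB97M-V/def2-TZVP within 0.4 kcal/mol of its barrier at M06-2X/def2-TZVP plus the class's median: in eight of ten cases or more a counted step stayed within the allowance. Left as they are, this step's two barriers are 2.9 kcal/mol apart; after the median is added the sum, 28.0 kcal/mol, stands 0.0 kcal/mol away, within the allowance. The 284 steps counted include this step.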